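`CC#C[C:1](=O)[C:3]#[N:4]`

Look at the ring of three atoms that the reacting atoms C1, C3 and N4 form at the saddle point. You start from `CC#C[C:1](=O)[C:3]#[N:4]`, where the carbonyl carbon C1 carries a cyano group through C3. You end at `CC#C[C:1](=O)[N+:4]#[C-:3]`, where the same two atoms are turned round and the nitrogen sits on C1. Which bonds does that take? C1-N4 forms and C1-C3 breaks, in the same step. The methyl-capped alkyne and the carbonyl oxygen stay bonded to C1 as they were, so the whole event is the cyano group swinging from one of its ends to the other.

Now to the energies, and you need a convention for them. For everything that comes next, the level is B3LYP-D3(BJ)/def2-SVP in the gas phase and the energies are given in electronic energy, unless something else is named; a barrier is counted from the minimum at the reactant end of the path. The saddle point and the minima on both sides of it were optimised there, and the other levels are single points on those geometries. What is open, then? How does the barrier differ when you ask another level about the same structures? And which way does each shift go?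

Take the shifts one at a time. For the one level, the calculation finds that in electronic energy in the gas phase, the change from B3LYP-D3(BJ)/def2-SVP to M06-2X/def2-TZVP//B3LYP-D3(BJ)/def2-SVP lowers the barrier, counted from the minimum at the reactant end of the path, by 4.0 kcal/mol. For the other, in electronic energy in the gas phase, the change from B3LYP-D3(BJ)/def2-SVP to ωB97M-V/def2-TZVP//B3LYP-D3(BJ)/def2-SVP lowers the barrier, counted from the minimum at the reactant end of the path, by 4.6 kcal/mol.

How high is the barrier itself at each of the three levels? In the same order of levels, on the geometries optimised at B3LYP-D3(BJ)/def2-SVP, the saddle point's and those of the minima on both sides, the barrier in electronic energy above the minimum at the reactant end of the path in the gas phase comes to 47.0 kcal/mol at B3LYP-D3(BJ)/def2-SVP, 43.1 kcal/mol at M06-2X/def2-TZVP and 42.4 kcal/mol at ωB97M-V/def2-TZVP.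

What about the energy of the isocyanide end of the path against the cyanide end? At the geometry's own level you have a reaction energy in electronic energy between the minima at the two ends of the path at B3LYP-D3(BJ)/def2-SVP in the gas phase that comes to 11.9 kcal/mol. The next single point yields a reaction energy in electronic energy between the minima at the two ends of the path at M06-2X/def2-TZVP//B3LYP-D3(BJ)/def2-SVP in the gas phase that comes to 11.3 kcal/mol. The third level closes the list with a reaction energy in electronic energy between the minima at the two ends of the path at ωB97M-V/def2-TZVP//B3LYP-D3(BJ)/def2-SVP in the gas phase that comes to 11.5 kcal/mol.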